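Question: when `[O-][N+]#CC(F)(F)F` adds to `COC(=O)C=C(C)C`, which of the two possible orientations has the smaller barrier, and how do the two transition states differ?

Answer. The reaction with its labels is `FC(F)(F)[C:2]#[N+:3][O-:4].COC(=O)[CH:8]=[C:9](C)C>>COC(=O)[C@H:8]1[C:2](C(F)(F)F)=[N:3][O:4][C:9]1(C)C`. The nitrile oxide has the chain C2, N3, O4, with a trifluoromethyl group on C2 and O4 at the free end. The alkene has the double bond C8-C9: C8 carries the ester group and one hydrogen, and C9 carries two methyl groups.

Two orientations are open. On the methoxycarbonyl-bearing carbon at carbon path, C2-C8 and O4-C9 form, and the product is `COC(=O)[C@H]1C(C(F)(F)F)=NOC1(C)C`. On the methoxycarbonyl-bearing carbon at oxygen path, drawn as `FC(F)(F)[C:2]#[N+:3][O-:4].COC(=O)[CH:8]=[C:9](C)C>>COC(=O)[C@H:8]1[O:4][N:3]=[C:2](C(F)(F)F)[C:9]1(C)C`, C2-C9 and O4-C8 form, and the product is `COC(=O)[C@H:8]1[O:4][N:3]=[C:2](C(F)(F)F)[C:9]1(C)C`. Each product holds a five-membered ring, and in each C8-C9 drops to a single bond and C2-N3 drops from a triple to a double bond.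

The forecaster reasoned that C2-C9 would push the trifluoromethyl-bearing carbon against the carbon with two methyl groups. The slender O4 should reach C9 without difficulty. The forecaster argued that C8 should suit C2, because the methyl groups would push electron density toward the ester end. It also thought that the ester group would sit better beside a forming carbon-carbon bond than beside a forming carbon-oxygen bond. The forecaster expected that the methoxycarbonyl-bearing carbon at carbon path would have the lower barrier, and it guessed a clear gap between the two.

Energies are given in electronic energy at ωB97M-V/def2-TZVP//B3LYP-D3(BJ)/def2-SVP in the gas phase and a barrier is counted from the separated molecules, unless something else is named. On the order of the two barriers, the blind forecast that the methoxycarbonyl-bearing carbon at carbon path would have the lower barrier holds: the barrier in electronic energy above the separated molecules at ωB97M-V/def2-TZVP//B3LYP-D3(BJ)/def2-SVP in the gas phase on the methoxycarbonyl-bearing carbon at oxygen path, 14.4 kcal/mol, is higher than that on the methoxycarbonyl-bearing carbon at carbon path, 10.5 kcal/mol. The blind forecast of 3.0 kcal/mol for the gap by which the methoxycarbonyl-bearing carbon at carbon path would lie below the other, both barriers taken in electronic energy above the separated molecules at ωB97M-V/def2-TZVP//B3LYP-D3(BJ)/def2-SVP in the gas phase, came out 0.9 kcal/mol too small, which counts as a hit.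

In the calculation, the barrier in electronic energy above the separated molecules at ωB97M-V/def2-TZVP//B3LYP-D3(BJ)/def2-SVP in the gas phase of the methoxycarbonyl-bearing carbon at carbon path lies 3.9 kcal/mol below that of the methoxycarbonyl-bearing carbon at oxygen path. The methoxycarbonyl-bearing carbon at carbon path is favoured over the methoxycarbonyl-bearing carbon at oxygen path, of the paths computed. Alongside these stands a second pair of barriers: the barrier in electronic energy above the separated molecules at B3LYP-D3(BJ)/def2-SVP in the gas phase on the methoxycarbonyl-bearing carbon at oxygen path, 8.9 kcal/mol, is higher than that on the methoxycarbonyl-bearing carbon at carbon path, 5.3 kcal/mol. For the two products, the reaction energy in electronic energy between the separate, relaxed molecules of the two sides at ωB97M-V/def2-TZVP//B3LYP-D3(BJ)/def2-SVP in the gas phase on the methoxycarbonyl-bearing carbon at carbon path, -55.4 kcal/mol, is lower than that on the methoxycarbonyl-bearing carbon at oxygen path, -50.6 kcal/mol.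

Now to the transition states. The charges are IAO charges and the bond orders are of Wiberg's kind, in the IAO basis, at B3LYP-D3(BJ)/def2-SVP. At each of them the reacting atoms form a ring of five atoms, and each is s-cis: the carbonyl group on C8 has its oxygen on the same side of its bond to C8 as the double bond between C8 and C9. The transition state is early in both paths. The two paths are about the same in the mean share of their change in bond order that the two forming bonds have made and the charge on C2, all at the transition state.

The differences lie elsewhere. In the balance between the two forming bonds, the synchronicity at the transition state of the methoxycarbonyl-bearing carbon at carbon path, 0.86, is larger than that at the transition state of the methoxycarbonyl-bearing carbon at oxygen path, 0.79. The two alkene carbons come next: the optimised structure has a charge of -0.23 e on C8 at the transition state of the methoxycarbonyl-bearing carbon at carbon path and a charge of 0.12 e on C9. The rival structure has a charge of -0.17 e on C8 at the transition state of the methoxycarbonyl-bearing carbon at oxygen path and a charge of 0.06 e on C9. At the oxygen end of the dipole, the charge on O4 at the transition state of the methoxycarbonyl-bearing carbon at oxygen path, -0.26 e, is more positive than that at the transition state of the methoxycarbonyl-bearing carbon at carbon path, -0.30 e.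

Does the charge on O4 at the transition state go along with the barrier?

In this pair the lower barrier in electronic energy above the separated molecules at ωB97M-V/def2-TZVP//B3LYP-D3(BJ)/def2-SVP in the gas phase goes with the more negative charge on O4 at the transition state.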